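`COC(=O)[CH:5]=[N+:4]=[N-:3].C[C:9](C1CC1)=[S:6]`

C5-S6 and N3-C9 are the two bonds to be made in `COC(=O)[CH:5]=[N+:4]=[N-:3].C[C:9](C1CC1)=[S:6]>>COC(=O)[C@H:5]1[N:4]=[N:3][C@@:9](C)(C2CC2)[S:6]1`. The step drawn here, read from left to right, is a 1,3-dipolar cycloaddition of a diazo compound to a thiocarbonyl group.

What has to be broken? Nothing breaks outright: C5-N4 drops to a single bond, and S6-C9 drops to a single bond.

Which molecules carry these atoms? Methyl diazoacetate holds the chain C5, N4, N3. C5 bears one hydrogen and the methyl ester group, N4 carries the formal positive charge, and the terminal N3 carries the formal negative charge. The thioketone holds C9 and S6. C9 bears a methyl group and a cyclopropyl group, and S6 is doubly bonded to C9 and to nothing else.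

What is new in the product? It has a five-membered ring of C5, N4, N3, C9 and S6, in which S6 links C5 to C9. The formal charges are gone, and C5 and C9 are now stereocentres, each with its configuration as drawn.

Geometries from B3LYP-D3(BJ)/def2-SVP; on them electronic energies in the gas phase, barriers from the separated molecules. This step's barrier is 13.3 kcal/mol at M06-2X/def2-TZVP and 11.5 kcal/mol at ωB97M-V/def2-TZVP: it moves by -1.8 kcal/mol. For that change the class's median is -1.2 kcal/mol over 41 steps computed alike; eight of ten lie between -1.7 kcal/mol and -0.5 kcal/mol; this step lies under the lower end of that span. What carries over to a next step computed alike is the barrier at M06-2X/def2-TZVP plus the class's median, with an allowance of 0.7 kcal/mol, as an estimate of the barrier at ωB97M-V/def2-TZVP: eight of ten or more of the counted steps lay inside. Taken as it is, this step's barrier at M06-2X/def2-TZVP misses the one at ωB97M-V/def2-TZVP by 1.8 kcal/mol; the class's median added gives a sum of 12.1 kcal/mol, 0.6 kcal/mol away: within the allowance; that allowance is the span's longer side from the median: a step can lie beyond the end nearer the median and within the allowance. This step is one of the 41 steps counted.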